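Which bonds change when this amine borane meets this ketone, and how high is the barrier of that step? In `COC[NH2+:4][BH3-:3]`, N4 carries a formal positive charge and bears a methoxymethyl group, two hydrogens, H4 among them, and B3. B3 carries a formal negative charge and bears three hydrogens, H3 among them. In `C[C:7](c1ccoc1)=[O:8]`, the carbonyl carbon C7 bears a methyl group and a furan ring, and it is doubly bonded to O8. The reaction as drawn is `COC[NH2+:4][BH3-:3].C[C:7](c1ccoc1)=[O:8]>>COC[NH:4][BH2:3].C[C@H:7](c1ccoc1)[OH:8]`. The step drawn here, read from left to right, is a transfer of two hydrogens from an amine borane to a carbonyl group. H3 comes from boron and H4 from nitrogen: B3-H3 breaks and H4-N4 breaks. H3-C7 forms at the carbonyl carbon, H4-O8 forms at the carbonyl oxygen, and C7-O8 drops to a single bond. The new alcohol `C[C@@H:7]([OH:8])c1ccoc1` has the former H3 on C7, drawn as one stereoisomer, and a hydroxyl group made of O8 and the former H4. In `[BH2:3][NH:4]COC`, N4 bears one hydrogen, B3 bears two, and neither atom carries a formal charge. Barriers from the separated molecules, in electronic energy, in the gas phase, on geometries optimised at B3LYP-D3(BJ)/def2-SVP. 3.2 kcal/mol at B3LYP-D3(BJ)/def2-SVP, 8.0 kcal/mol at B3LYP-D3(BJ)/def2-TZVP: this step's barrier moves by +4.8 kcal/mol between the two. The median move among 63 steps of its class computed alike is +3.7 kcal/mol; eight of ten are found in the span from +3.2 kcal/mol to +4.5 kcal/mol: this step lies over the upper end of that span. The barrier at B3LYP-D3(BJ)/def2-TZVP of a next step computed alike is estimated by its barrier at B3LYP-D3(BJ)/def2-SVP with the class's median added, give or take 0.8 kcal/mol: of the steps counted, eight of ten or more bear that out. Before anything is added, this step's two barriers stand 4.8 kcal/mol apart; after the median is added the sum, 6.9 kcal/mol, stands 1.1 kcal/mol away, outside the allowance. This step does not belong to the 63 steps counted.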